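Which bonds have to be made and broken in `C/[N:4]=[C:8](\C)[O:2][c:9]1ccc(-c2ncco2)cc1>>C[N:4]([C:8](C)=[O:2])[c:9]1ccc(-c2ncco2)cc1`, between which labelled atoms, and what does the computed barrier of this step come to?

The step drawn here, read from left to right, is a Chapman rearrangement.

C9-N4 has to be made and C9-O2 has to be broken. Both bonds belong to C9, a carbon of the benzene ring, which exchanges O2 for N4 as its partner. The two bonds of the chain between those atoms change as well: O2-C8 rises to a double bond, and C8-N4 drops to a single bond.

The reactant is an aryl imidate. C8 carries a methyl group, a double bond to N4 and a single bond to O2. N4 bears a methyl group and, apart from C8, no other partner. O2 links C8 to C9. The two ring carbons next to C9 each carry a hydrogen atom, and the ring carbon para to C9 carries an oxazole ring, a five-membered ring with one nitrogen and one oxygen, joined through the carbon that lies between these two heteroatoms. No bond of the oxazole ring changes, and neither methyl group takes part in a bond change.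

The product is a tertiary amide. New in it is the C9-N4 bond: N4 now bears the methyl group, C8 and the aryl ring, while C8 bears its methyl group, N4 and a double bond to O2, which has lost its link to the ring.

Gas phase, electronic energies, barriers from the reactant at its lowest located minimum; the geometries come from B3LYP-D3(BJ)/def2-SVP.

At M06-2X/def2-TZVP this step's barrier is 41.5 kcal/mol, at ωB97M-V/def2-TZVP 38.6 kcal/mol: a move by -2.9 kcal/mol.

Over 117 steps of the class, computed alike, that change has a median of -3.1 kcal/mol; its middle eight tenths run from -3.9 kcal/mol to -2.7 kcal/mol: this step lies inside that span.

What to allow for on a next step of this class computed alike: 0.8 kcal/mol around the barrier at M06-2X/def2-TZVP with the class's median added, as in eight of ten or more of these steps.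

This step's own sum, 38.4 kcal/mol, misses its barrier at ωB97M-V/def2-TZVP by 0.2 kcal/mol: within the allowance; with nothing added the two barriers lie 2.9 kcal/mol apart; this step is one of the 117 steps counted.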